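`[H]/[N:4]=[C:5](N)\[C:6](C)=[C:1](\C)O`

The bonds change within a ring of four atoms at the saddle point: C1, N4, C5 and C6. In the reactant `[H]/[N:4]=[C:5](N)\[C:6](C)=[C:1](\C)O` these atoms make an open chain. N4 is the imine nitrogen, it carries one hydrogen and is joined by a double bond to C5. C5 also holds an amino group and is joined by a single bond to C6. C6 bears a methyl group and is joined by a double bond to C1, the carbon that carries the hydroxyl group and another methyl group. The two ends of this chain are N4 and C1. In the product `C[C:1]1(O)[NH:4][C:5](N)=[C:6]1C` they are bonded, so a ring closes. As drawn, C1-N4 forms, C1-C6 drops to a single bond, C5-C6 rises to a double bond, and C5-N4 drops to a single bond. No bond breaks, and the hydrogen on N4 stays where it is.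

The saddle point and the minima on both sides of it were optimised at B3LYP-D3(BJ)/def2-SVP, and every other level enters as a single point on those geometries. How high is the barrier of this ring closure at the geometry's own level? What do the other levels give for it, and how large is each shift? A convention comes before the numbers: energies are given in electronic energy at B3LYP-D3(BJ)/def2-SVP in the gas phase, unless something else is named, and a barrier is counted from the minimum at the reactant end of the path. For the closure of C1-N4, on the geometries optimised at B3LYP-D3(BJ)/def2-SVP, the saddle point's and those of the minima on both sides, the barrier in electronic energy above the minimum at the reactant end of the path in the gas phase comes to 55.8 kcal/mol at B3LYP-D3(BJ)/def2-SVP, 58.2 kcal/mol at M06-2X/def2-TZVP and 56.3 kcal/mol at ωB97M-V/def2-TZVP.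

The reaction energies form a separate matter. The geometry's own level yields a 22.5 kcal/mol reaction energy in electronic energy between the minima at the two ends of the path at B3LYP-D3(BJ)/def2-SVP in the gas phase. Next stands a 19.8 kcal/mol reaction energy in electronic energy between the minima at the two ends of the path at M06-2X/def2-TZVP//B3LYP-D3(BJ)/def2-SVP in the gas phase. The remaining value is a 19.3 kcal/mol reaction energy in electronic energy between the minima at the two ends of the path at ωB97M-V/def2-TZVP//B3LYP-D3(BJ)/def2-SVP in the gas phase.

The shifts of the barrier come in the same order of levels. Set against B3LYP-D3(BJ)/def2-SVP, M06-2X/def2-TZVP//B3LYP-D3(BJ)/def2-SVP raises the barrier, counted from the minimum at the reactant end of the path, by 2.4 kcal/mol, both in electronic energy in the gas phase. Set against B3LYP-D3(BJ)/def2-SVP, ωB97M-V/def2-TZVP//B3LYP-D3(BJ)/def2-SVP moves the barrier, counted from the minimum at the reactant end of the path, by 0.5 kcal/mol, which counts as about the same, both in electronic energy in the gas phase.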